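`N#CC[C:6](CC#N)=[C:7]=O.C[C:5]#[CH:4]`

Take the two bonds that have to be made, C6-C4 and C7-C5, and look for them in this reaction: `N#CC[C:6](CC#N)=[C:7]=O.C[C:5]#[CH:4]>>C[C:5]1=[CH:4][C:6](CC#N)(CC#N)[C:7]1=O`. The step drawn here, read from left to right, is a [2+2] cycloaddition of a ketene with an alkyne to a cyclobutenone.

What are you looking at on the left? One molecule is a ketene: C6 is double-bonded to C7, C7 is double-bonded to oxygen, and C6 carries two cyanomethyl groups. The other is propyne, with a methyl group on C5, a hydrogen on C4, and a triple bond between those two carbons. What is new on the right? C6-C4 forms, joining the ketene carbon with the two cyanomethyl groups to the alkyne carbon with the hydrogen. C7-C5 forms, joining the central ketene carbon to the alkyne carbon with the methyl group. And what is gone? No bond is lost outright. C6-C7 drops to a single bond, and C5-C4 drops to a double bond. The product is a four-membered ring holding a ketone group and one carbon-carbon double bond. What surrounds the new bonds? C6 now has four carbon neighbours: C4, C7 and the methylene carbons of its two cyanomethyl groups. C7 is the carbonyl carbon, bonded to C6 and C5.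

A reaction energy is the difference between the separate, relaxed molecules of the two sides; the two levels differ in how the energy is computed, not in the structures: the geometries are those of B3LYP-D3(BJ)/def2-SVP; all energies are electronic energies in the gas phase. For this step the calculation gives a reaction energy of -41.7 kcal/mol at B3LYP/def2-SVP and of -48.0 kcal/mol at B3LYP-D3(BJ)/def2-SVP: a shift of -6.3 kcal/mol. In this class, with 76 steps counted, the shift has its median at -5.5 kcal/mol; -7.5 kcal/mol to -4.1 kcal/mol holds eight of ten; this step, one of those counted, lies inside that span. On a further step of the class, its reaction energy at B3LYP/def2-SVP less 5.5 kcal/mol stands for the one at B3LYP-D3(BJ)/def2-SVP, usually to within 2.0 kcal/mol, as far as that span reaches from the median; that margin is on the change of level alone. Applied to this step, the rule turns -41.7 kcal/mol into -47.2 kcal/mol (less 5.5 kcal/mol); the calculation at B3LYP-D3(BJ)/def2-SVP has -48.0 kcal/mol, 0.8 kcal/mol away, inside the margin.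

How often such an estimate holds was counted on some computed cases of the class; for further cases it may hold less often.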